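Exam question: which bonds change in the step `[CH:7]#[N+:6][CH2-:2].CN(C)/[CH:1]=[CH:4]/C#N>>CN(C)[C@H:1]1[CH:7]=[N:6][CH2:2][C@@H:4]1C#N`, and how high is its barrier in each setting calculated?

Two new bonds form, C7-C1 and C2-C4, C1-C4 drops to a single bond, and no bond breaks. The first partner, `[CH:7]#[N+:6][CH2-:2]`, is a chain of three atoms: C7 bears one hydrogen and is triply bonded to N6, N6 carries a formal positive charge, and C2 is a methylene end with a formal negative charge. The second partner, `CN(C)/[CH:1]=[CH:4]/C#N`, has one carbon-carbon double bond, between C1 and C4. C1 bears the dimethylamino group and C4 bears the cyano group.

Each end of the chain joins one end of the double bond: C7 joins C1, the carbon with the dimethylamino group, and C2 joins C4, the carbon with the cyano group. C7 is then tied to C1 and C2 to C4, so a ring closes. Counting round it gives C1, C7, N6, C2 and C4, a five-membered ring with one nitrogen in the product `CN(C)[C@H:1]1[CH:7]=[N:6][CH2:2][C@@H:4]1C#N`. In that product C7 carries one hydrogen and a double bond to N6, C2 is a methylene group within the ring, and neither N6 nor C2 has a formal charge. C1 and C4 each hold one hydrogen and are stereocentres as drawn. The cyano group is drawn the same on both sides of the arrow, and every atom of both partners ends up in the one product. The step passes one saddle point on the way from the two partners to the ring, and what remains is how high that saddle point stands.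

Each number in a solvent rests on single points at the gas-phase geometries, in electronic energy at B3LYP-D3(BJ)/def2-SVP, and is set against the gas phase; the barrier is counted from the complex of the two partners; up to 0.5 kcal/mol counts as about the same. For the closing of this ring the calculation finds a barrier of 13.5 kcal/mol in the gas phase. With the conductor-like model, acetonitrile leaves the barrier unchanged to the tenth of a kcal/mol; toluene leaves it unchanged to the tenth of a kcal/mol: both count as about the same as in the gas phase. With SMD, acetonitrile raises the barrier by 0.5 kcal/mol; toluene raises it by 0.4 kcal/mol: both count as about the same as in the gas phase. For each solvent the two continuum models, the conductor-like one and SMD, give barriers within 0.5 kcal/mol of each other. By charge is meant the IAO charge. The labelled atoms are C7, N6 and C2 of the three-atom chain and C1 and C4 of the double bond, and at them C7-C1 and C2-C4 form while C1-C4 drops to a single bond. At the transition state the labelled atoms bear 0.19 e less charge, signs aside, than at the reactant end of the path. In every 100 steps computed alike whose labelled atoms bear over 0.10 e less charge, signs aside, at the transition state, acetonitrile in the conductor-like model lowers the barrier in 31, raises it in 33 and leaves it about the same in 36: this step belongs to the 36 with about the same barrier; in SMD acetonitrile leaves this step's barrier about the same.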